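In `COC(=O)[N-:5]/[N+:3](C)=[N:9]/C.C[CH:1]=[CH2:6]>>COC(=O)[N:5]1[N:3](C)[N:9](C)[CH2:6][C@@H:1]1C`, do N9-C6 and N5-C1 have to be made, and does anything have to be broken?

The step drawn here, read from left to right, is a 1,3-dipolar cycloaddition of an azimine to an alkene.

N9-C6 forms, and N5-C1 forms. The drawing has no bond that breaks outright: N9-N3 drops to a single bond, and C6-C1 drops to a single bond. The azimine is a chain of three nitrogens, N5, N3 and N9. N5 carries the formal negative charge and a methoxycarbonyl group. N3, in the middle, carries the formal positive charge and a methyl group. N9 is doubly bonded to N3 and carries a methyl group of its own. The alkene is propene: C6 is its methylene end, and C1 bears one hydrogen and a methyl group. In the product, N5, N3, N9, C6 and C1 make up a five-membered ring, and no atom carries a formal charge. C1 is a stereocentre there, with the configuration as drawn.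

Barriers are told in electronic energy, at B3LYP-D3(BJ)/def2-SVP; a solvent model enters by single points alone, on the geometries optimised in the gas phase; a barrier is counted from the separated molecules. The barrier of this step is 4.2 kcal/mol in the gas phase, 7.1 kcal/mol in a conductor-like polarizable continuum model of toluene, and the shift is +2.9 kcal/mol. With 203 steps of this class counted, the shift of the barrier has +2.3 kcal/mol as its median and +1.0 kcal/mol to +3.5 kcal/mol as the span of eight in ten; this step is one of the counted; it lies within that span. Should a further step of the class come up, the barrier in the gas phase plus 2.3 kcal/mol serves as the estimate of the one in the conductor-like model of toluene, in most cases within 1.3 kcal/mol (so far does the span reach from its median); that margin is on the change of medium alone; at 1.3 kcal/mol the margin is over half of the median's 2.3 kcal/mol: the rule says which way the barrier shifts rather than how far. Worked through for this step, 4.2 kcal/mol plus 2.3 kcal/mol equals 6.5 kcal/mol, and the calculation in the conductor-like model of toluene has 7.1 kcal/mol; the two lie 0.6 kcal/mol apart, inside the margin; without the 2.3 kcal/mol of the rule the gap is 2.9 kcal/mol.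

How often such an estimate holds was counted on some computed cases of the class; for further cases it may hold less often.

B3LYP-D3(BJ)/def2-SVP puts this step's gas-phase barrier too low: on the same geometries ωB97M-V/def2-TZVP gives 11.2 kcal/mol.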